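The bonds to be made and broken in `C[C:5](C)=[CH:2]N[C:8](=O)[NH2:6]>>C[C:5](C)([CH:2]1N[C:8]1=O)[NH2:6]` are these: C8-C2 forms, C5-N6 forms and C8-N6 breaks. C5-C2, a double bond as drawn, drops to a single bond.

Read the two sides atom by atom. On the left the carbonyl carbon C8 carries the amino nitrogen N6 and a second nitrogen, and that second nitrogen is joined to C2. C5, the other end of the double bond, carries two methyl groups. On the right N6 stands on C5 as an amino group, and C8, C2 and the second nitrogen make up a three-membered ring, with the carbonyl oxygen still on C8. N6 has two hydrogens on each side, C2 has one on each side, and neither side carries a formal charge. So C8 exchanges N6 for C2, and C5 takes up N6. The reacting atoms C2, C5, C8 and N6 form a ring of four atoms in the transition state.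

What do the atoms look like at a point on the climb? For reading the bonds, by bond order is meant the Wiberg bond order in the IAO basis, by charge the IAO charge. For the heights along the way, energies are given in electronic energy at B3LYP-D3(BJ)/def2-SVP in the gas phase, unless something else is named, and a barrier is counted from the minimum at the reactant end of the path. Look at the two new bonds, C8-C2 and C5-N6, and at C8-N6, the bond that breaks. At 24% of the stretch of the path in which the bonds change the electronic energy at B3LYP-D3(BJ)/def2-SVP in the gas phase is 67.9 kcal/mol above the minimum at the reactant end of the path, with C8-C2 at 1.90 Å (bond order 0.19), C5-N6 at 2.19 Å (0.10), C8-N6 at 1.47 Å (0.94).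

Where does the transition state lie? The transition state comes at 46% of the stretch of the path in which the bonds change, and judged by how far the bond changes have come, the transition state is central.

How high does it stand? The climb comes out as an 87.1 kcal/mol barrier in electronic energy above the minimum at the reactant end of the path at B3LYP-D3(BJ)/def2-SVP in the gas phase, with an 84.6 kcal/mol barrier in electronic energy above the minimum at the reactant end of the path at ωB97M-V/def2-TZVP//B3LYP-D3(BJ)/def2-SVP in the gas phase beside it.

Which bonds have come further at that point, the new ones or the one that breaks? C8-C2 is further along than C8-N6 at the transition state, and at the transition state, C8-N6 is less advanced than C5-N6.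

The drawn structures show the two ends of the reaction and leave open what lies between them. Do the bonds change together or one after the other? Along the path the bonds change in one stage. As for the sequence inside that stage, along the path C8-C2 changes before C8-N6, and along the path C8-N6 lags behind C5-N6.

What is there to see on the other side of the transition state? The two new bonds and C8-N6 are again the ones to read. At 51% of the stretch of the path in which the bonds change the electronic energy at B3LYP-D3(BJ)/def2-SVP in the gas phase is 85.8 kcal/mol above the minimum at the reactant end of the path, with C8-C2 at 1.61 Å (bond order 0.68), C5-N6 at 1.85 Å (0.63), C8-N6 at 1.56 Å (0.76). The point at 51% of that stretch is not the path's end: its energy stands 39.8 kcal/mol above the minimum at the product end of the path. The step has a reaction energy of 46.0 kcal/mol in electronic energy between the minima at the two ends of the path at B3LYP-D3(BJ)/def2-SVP in the gas phase.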